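Which number do I quote as the barrier of this step, when one saddle point seems to carry so many values?

Let's begin with what is drawn: `N#CC[N:1]=[N+:9]=[N-:2].C[C:4](Oc1ccccc1)=[CH2:6]>>C[C@@:4]1(Oc2ccccc2)[N:1](CC#N)[N:9]=[N:2][CH2:6]1`. N1 is the azide nitrogen that bears the cyanomethyl group. N2 is the bare terminal nitrogen, and N9 stands between them. On the other partner, C4 carries a methyl group and a phenoxy group, and C6 is a methylene end. Two bonds form, N1-C4 and N2-C6. C4-C6 drops to a single bond, and N1-N9 drops to a single bond. The product ring holds five atoms: C4, N1, N9, N2 and C6.

The step drawn here, read from left to right, is a 1,3-dipolar cycloaddition of an azide to an alkene.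

The forecaster reasoned that the cyanomethyl group would make the azide a better acceptor toward this alkene. It expected a lower barrier than for an unactivated alkyl azide. It also expected a cost, because the azide would give up its linear delocalisation and the alkene its conjugation with oxygen. For the reaction energy, the forecaster reasoned that two pi bonds would be traded for two new carbon-nitrogen sigma bonds. It expected that gain to be trimmed, because the azide's stabilisation would be lost.

That brings us to the height of the barrier. The level is ωB97M-V/def2-TZVP//B3LYP-D3(BJ)/def2-SVP in the gas phase, the energies are given in electronic energy and a barrier is counted from the separated molecules, unless something else is named. The step has a barrier of 17.9 kcal/mol at ωB97M-V/def2-TZVP//B3LYP-D3(BJ)/def2-SVP in the gas phase, in electronic energy, above the separated molecules. The blind forecast of 18.0 kcal/mol for the barrier in electronic energy above the separated molecules at ωB97M-V/def2-TZVP//B3LYP-D3(BJ)/def2-SVP in the gas phase was 0.1 kcal/mol too high, which counts as a hit.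

Now take the kinds of energy one at a time. Zero-point energy enters next, and the saddle point stands at a barrier of 18.9 kcal/mol at ωB97M-V/def2-TZVP//B3LYP-D3(BJ)/def2-SVP in the gas phase, in electronic energy with zero-point energy, above the separated molecules. Enthalpy brings a barrier of 18.4 kcal/mol at ωB97M-V/def2-TZVP//B3LYP-D3(BJ)/def2-SVP in the gas phase, in enthalpy, above the separated molecules.

The free energy of activation is the difference in Gibbs free energy between the saddle point and the starting state, the quantity that enters the rate constant.

The harmonic treatment yields a barrier of 32.3 kcal/mol at ωB97M-V/def2-TZVP//B3LYP-D3(BJ)/def2-SVP in the gas phase, in free energy (harmonic, 1 atm), above the separated molecules. The treatment of the low modes comes next, with a barrier of 32.9 kcal/mol at ωB97M-V/def2-TZVP//B3LYP-D3(BJ)/def2-SVP in the gas phase, in free energy (low modes after Grimme, 1 atm), above the separated molecules. The standard state is the last choice, and it gives a barrier of 30.4 kcal/mol at ωB97M-V/def2-TZVP//B3LYP-D3(BJ)/def2-SVP in the gas phase, in free energy (harmonic, 1 M), above the separated molecules. The same choice with the low-mode treatment gives a barrier of 31.0 kcal/mol at ωB97M-V/def2-TZVP//B3LYP-D3(BJ)/def2-SVP in the gas phase, in free energy (low modes after Grimme, 1 M), above the separated molecules.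

So far every count has started from the separated molecules. The count can also start from the complex of the two partners. There the electronic count shows a barrier of 22.3 kcal/mol at ωB97M-V/def2-TZVP//B3LYP-D3(BJ)/def2-SVP in the gas phase, in electronic energy, above the complex of the two partners. The enthalpy from that start is a barrier of 21.4 kcal/mol at ωB97M-V/def2-TZVP//B3LYP-D3(BJ)/def2-SVP in the gas phase, in enthalpy, above the complex of the two partners. Free energy from the same start comes to a barrier of 24.7 kcal/mol at ωB97M-V/def2-TZVP//B3LYP-D3(BJ)/def2-SVP in the gas phase, in free energy (low modes after Grimme, 1 M), above the complex of the two partners.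

Now for the distance between the two zeros. Counted from the complex of the two partners the barrier in electronic energy at B3LYP-D3(BJ)/def2-SVP in the gas phase is 6.3 kcal/mol higher than counted from the separated molecules. Keep basis-set superposition in mind: with a double-zeta basis, partners that sit close use each other's basis functions, so the complex and the saddle point both come out a few kcal/mol too low relative to the separated molecules.

Last, let's see where the step leads. The path has a reaction energy of -27.5 kcal/mol at ωB97M-V/def2-TZVP//B3LYP-D3(BJ)/def2-SVP in the gas phase, in electronic energy, between the minima at the two ends of the path. The path also has a reaction energy of -24.1 kcal/mol at B3LYP-D3(BJ)/def2-SVP in the gas phase, in electronic energy, between the minima at the two ends of the path. The molecules show a reaction energy of -32.7 kcal/mol at ωB97M-V/def2-TZVP//B3LYP-D3(BJ)/def2-SVP in the gas phase, in electronic energy, between the separate, relaxed molecules of the two sides. The blind forecast of -27.0 kcal/mol for the reaction energy in electronic energy between the separate, relaxed molecules of the two sides at ωB97M-V/def2-TZVP//B3LYP-D3(BJ)/def2-SVP in the gas phase was 5.7 kcal/mol too high.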